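I look at the step as drawn: `C[CH:4](C)[C:9](=O)O.C=[C:5]=[CH2:7]>>C=[C:5]([CH2:7][C:9](=O)O)[CH:4](C)C`. The forecaster thought first of one carbon-carbon single bond split across one allene double bond. I read the atoms before anything else. Partner A is `C[CH:4](C)[C:9](=O)O`, which bears C4 and C9, and partner B is `C=[C:5]=[CH2:7]`, which bears C5 and C7. C4 is the isopropyl carbon and C9 the carboxyl carbon, joined by one single bond. C5 is the central allene carbon and C7 is a terminal one. Two bonds form: C4-C5 and C7-C9. One bond breaks: C4-C9. C7-C5 drops to a single bond. The reacting atoms make a ring of four at the transition state. I commit to that reading and move on.

Now the forecaster's route to a barrier. The forecaster reasoned that a four-center exchange of this kind would have poor orbital overlap. The forecaster reasoned that the strong, unactivated C4-C9 bond would have to stretch before either new bond gained much strength. Nothing on the reacting atoms was expected to lower this cost much. The forecaster concluded that this cost would set the barrier.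

Then the geometry. The forecaster expected the two forming bonds to stand at comparable distances. The forecaster pictured the C4-C5 contact as somewhat more advanced, because C4 should approach the electrophilic C5 first. The forecaster thought the C7-C9 contact would lag. The forecaster judged that the changes in bonding would stand about midway, so it expected a central transition state.

I turn to the calculation and take the geometry first. The optimised saddle point has a C4-C5 distance of 2.39 Å at the transition state. The forecast of 2.15 Å for C4-C5 is 0.24 Å shorter than the calculated value. I go to the other new contact, where the structure has a C7-C9 distance of 1.60 Å. The forecast of 2.30 Å for C7-C9 is 0.70 Å longer than the calculated value. The guess that C4-C5 would lead and C7-C9 would lag does not hold, and the two distances differ more than the forecaster expected. The finished bonds come in with a C4-C5 distance of 1.52 Å at the product end of the path and a C7-C9 distance of 1.51 Å. Now the bond being cut. It runs from a C4-C9 distance of 1.52 Å at the reactant end of the path to a C4-C9 distance of 1.87 Å at the transition state. I set it beside its neighbour: C4-C9 at the transition state, 1.87 Å, is longer than C7-C9, 1.60 Å.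

Next I need energies, and I fix their terms once: the level is ωB97M-V/def2-TZVP//B3LYP-D3(BJ)/def2-SVP in the gas phase and the energies are given in electronic energy, unless something else is named; a barrier is counted from the complex of the two partners. I start with what it costs to bend each partner. Partner A takes 61.8 kcal/mol of electronic energy to distort partner A into its transition-state shape at B3LYP-D3(BJ)/def2-SVP in the gas phase. Partner B takes 19.3 kcal/mol of electronic energy to distort partner B into its transition-state shape at B3LYP-D3(BJ)/def2-SVP in the gas phase. Once the distorted partners meet, the calculation has an electronic interaction energy of 7.5 kcal/mol between the two distorted partners at the transition state at B3LYP-D3(BJ)/def2-SVP in the gas phase. I check the frontier orbitals as well: the gap from the HOMO of partner B to the LUMO of partner A at B3LYP-D3(BJ)/def2-SVP, 7.5 eV, is smaller than the gap from the HOMO of partner A to the LUMO of partner B at B3LYP-D3(BJ)/def2-SVP, 7.8 eV. End to end, the step comes out at a -30.3 kcal/mol reaction energy in electronic energy between the minima at the two ends of the path at ωB97M-V/def2-TZVP//B3LYP-D3(BJ)/def2-SVP in the gas phase. Now the climb. I write down a barrier of 88.7 kcal/mol in electronic energy above the separated molecules at B3LYP-D3(BJ)/def2-SVP in the gas phase. Then I write down a barrier of 96.0 kcal/mol in electronic energy above the complex of the two partners at ωB97M-V/def2-TZVP//B3LYP-D3(BJ)/def2-SVP in the gas phase. The blind forecast of 68.0 kcal/mol for the barrier in electronic energy above the complex of the two partners at ωB97M-V/def2-TZVP//B3LYP-D3(BJ)/def2-SVP in the gas phase lies 28.0 kcal/mol under the calculated value.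

One question remains: how far have the bonds come at the saddle point? I fix the terms for that too: charges are IAO charges and bond orders are Wiberg bond orders in the IAO basis, at B3LYP-D3(BJ)/def2-SVP. The forming and breaking bonds show a C4-C5 bond order of 0.19 at the transition state, a C7-C9 bond order of 0.78 and a C4-C9 bond order of 0.59. Beside them I note a C7-C5 bond order of 1.18. In terms of progress, C4-C5 stands at 19% of its change in bond order, and C7-C9 stands at 81% of its change in bond order. C4-C9 stands at 38% of its change in bond order. I ask about the sequence next. Along the path C4-C5 lags behind C7-C9, and along the path C4-C9 lags behind C7-C9. Along the path the bonds change in one stage. The saddle point has a synchronicity of 0.62 at the transition state. I look at the charge as well. The central allene carbon shows 0.05 e on C5 at the reactant end of the path and then 0.24 e on C5 at the transition state. Partner A has taken up 0.36 e of charge at the transition state, and partner B has given up 0.36 e of charge at the transition state. One last reading of the bonds remains. On average the three forming and breaking bonds stand at 46% of their change in bond order at the transition state. The blind forecast that the transition state would be central holds: the saddle point is central.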